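`CO[C:2](=[S:3])[O:9][c:7]1ccc(-c2cccc(F)c2)cc1`

In this case the reacting atoms sit close together in the drawing: C2 carries a methoxy group, a double bond to S3 and a single bond to O9, while O9 is joined to C7 of a benzene ring, which bears a fluorophenyl group para to C7. The reaction as drawn is `CO[C:2](=[S:3])[O:9][c:7]1ccc(-c2cccc(F)c2)cc1>>CO[C:2]([S:3][c:7]1ccc(-c2cccc(F)c2)cc1)=[O:9]`. As drawn, from left to right, this step is a 1,3 shift of an aryl group from oxygen to sulfur in O-aryl thiono compounds. Reading the two sides against each other, C7-S3 forms and C7-O9 breaks, while O9-C2 rises to a double bond and C2-S3 drops to a single bond. The aryl group thus changes its point of attachment, and the methoxy group stays on C2 throughout.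

One saddle point lies between these two structures, and the discussion of its height turns on three questions. How high is it? How does the figure move from one kind of energy to the next? From which minimum does the count begin?

The setting, unless another is named: electronic energy, ωB97M-V/def2-TZVP//B3LYP-D3(BJ)/def2-SVP, the gas phase, with a barrier measured from the reactant at its lowest located minimum. In that setting the calculation places the saddle point at a barrier of 45.1 kcal/mol in electronic energy above the reactant at its lowest located minimum at ωB97M-V/def2-TZVP//B3LYP-D3(BJ)/def2-SVP in the gas phase. The next kind of energy brings in the vibrational ground state, and the step then has a barrier of 43.4 kcal/mol in electronic energy with zero-point energy above the reactant at its lowest located minimum at ωB97M-V/def2-TZVP//B3LYP-D3(BJ)/def2-SVP in the gas phase.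

The enthalpy of activation is the enthalpy of the transition state minus the enthalpy of the reactant. For this step the computed value is a barrier of 43.3 kcal/mol in enthalpy above the reactant at its lowest located minimum at ωB97M-V/def2-TZVP//B3LYP-D3(BJ)/def2-SVP in the gas phase.

Free energy comes next, and the harmonic treatment yields a barrier of 44.3 kcal/mol in free energy (harmonic, 1 atm) above the reactant at its lowest located minimum at ωB97M-V/def2-TZVP//B3LYP-D3(BJ)/def2-SVP in the gas phase. The treatment of the low modes then matters, and the step has a barrier of 43.6 kcal/mol in free energy (low modes after Grimme, 1 atm) above the reactant at its lowest located minimum at ωB97M-V/def2-TZVP//B3LYP-D3(BJ)/def2-SVP in the gas phase. The same comparison can also be drawn within the level of the geometry, where the barrier, counted from the reactant at its lowest located minimum, moves by 0.8 kcal/mol when free energy (harmonic, 1 atm) takes the place of electronic energy at B3LYP-D3(BJ)/def2-SVP in the gas phase: the two values count as about the same. Within that level, the barrier, counted from the reactant at its lowest located minimum, falls by 1.5 kcal/mol when free energy (low modes after Grimme, 1 atm) takes the place of electronic energy at B3LYP-D3(BJ)/def2-SVP in the gas phase. The standard state is the last choice among the kinds of energy. The harmonic treatment there comes to a barrier of 44.3 kcal/mol in free energy (harmonic, 1 M) above the reactant at its lowest located minimum at ωB97M-V/def2-TZVP//B3LYP-D3(BJ)/def2-SVP in the gas phase. The low-mode treatment comes to a barrier of 43.6 kcal/mol in free energy (low modes after Grimme, 1 M) above the reactant at its lowest located minimum at ωB97M-V/def2-TZVP//B3LYP-D3(BJ)/def2-SVP in the gas phase.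

All of these figures start from the reactant at its lowest located minimum. The minimum at the reactant end of the path is a starting point of its own. Counted from there, the saddle point stands at a barrier of 41.3 kcal/mol in electronic energy above the minimum at the reactant end of the path at ωB97M-V/def2-TZVP//B3LYP-D3(BJ)/def2-SVP in the gas phase.

The path then runs on to the product `CO[C:2](=[O:9])[S:3][c:7]1ccc(-c2cccc(F)c2)cc1`, in which S3 links C2 to the ring. The step shows a reaction energy of -16.7 kcal/mol in electronic energy between the minima at the two ends of the path at B3LYP-D3(BJ)/def2-SVP in the gas phase. It also shows a reaction energy of -18.6 kcal/mol in electronic energy between the minima at the two ends of the path at ωB97M-V/def2-TZVP//B3LYP-D3(BJ)/def2-SVP in the gas phase.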